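Seeing `c1(-c2ccccc2)cccc(-c2oc3CC[N:4](Cc3n2)C)c1C.C[CH2:6][Br:3]>>Cc1c(-c2ccccc2)cccc1-c1nc2c(o1)CC[N@+:4](C)([CH2:6]C)C2.[Br-:3]`, the forecaster reasoned that N4 would attack C6 of the bromoethane from the back and push bromide out in one concerted act.

How willing is N4? The forecaster judged N4 a fairly good nucleophile, an alkyl amine whose lone pair would stay out of conjugation with the oxazole ring. The nearby heteroaryl methylene was thought to lower its basicity slightly.

What would the barrier depend on? Two neutral partners should become an ammonium cation and a bromide anion. The forecaster reasoned that this separation of charge would make the step costly. The forecaster expected the methyl group on C6 to add to that cost. It thought the large biaryl-oxazole framework would help by stabilising the charge at the saddle point, and it judged bromide a decent leaving group.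

What should the two changing bonds look like? The forecaster pictured a late transition state. It reasoned that the carbon-bromine bond would have to stretch far to earn any electrostatic reward. N4-C6 should be modestly longer than a finished ammonium bond, and C6-Br3 should lie well beyond its normal length.

Now the calculation. The drawing shows a halide displacement at carbon by a tertiary amine. In the drawn product N4 bears four carbon groups and a positive charge, with bromide apart as the anion. N4-C6 forms and C6-Br3 breaks.

What is the barrier? Both geometries and energies come from OrbMol v2 (a neural network potential). Gas-phase free energy (Grimme's treatment of low modes, 298 K, 1 atm) is meant, counted from the complex of the two partners, save where noted. The calculation arrives at a barrier that comes to 31.0 kcal/mol. The blind guess of 28.0 kcal/mol for the barrier came out 3.0 kcal/mol too low. The barrier is that of one starting conformer.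

What does the saddle point look like? Bond orders (Wiberg) and charges stem from GFN2-xTB. The calculated geometry has N4-C6-Br3 at 161° in the transition state. The same picture carries a bond order of 0.35 for N4-C6 at the saddle and a bond order of 0.53 for C6-Br3.

And the lengths? The new bond shows N4-C6 of length 1.52 Å in the path's last minimum. The optimised structure of the saddle point has an N4-C6 distance of 1.97 Å at the saddle, and the guess of 2.03 Å for N4-C6 came out 0.06 Å too long.

The bond that breaks shows a C6-Br3 length of 1.95 Å at the reactant end of the path. The computed geometry opposite it gives C6-Br3 of length 2.53 Å at the saddle point. The guess of 2.55 Å for C6-Br3 proved 0.02 Å too long. The potential was trained to match ωB97M-V in def2-TZVPD.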